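Look at the drawings with me. Here is the ethyl member: `CC/[CH:1]=[CH:9]/[CH2:5][Se@@:6](C)=[O:2]>>CC[C@@H:1]([CH:9]=[CH2:5])[O:2][Se:6]C`. An ethyl group sits on C1, one end of the alkene. Its neighbour C9 is the other alkene carbon, and C9 is joined to the methylene C5. C5 carries Se6, and Se6 bears the oxygen O2 and a methyl group. Now the second member: `C[Se@@:6](=[O:2])[CH2:5]/[CH:9]=[CH:1]/c1cccc(C(F)(F)F)c1>>C[Se:6][O:2][C@@H:1](c1cccc(C(F)(F)F)c1)[CH:9]=[CH2:5]`. The atoms are the same, with a 3-(trifluoromethyl)phenyl group on C1 in place of the ethyl.

What has to happen in both? C1-O2 forms and C5-Se6 breaks, while C9-C5 rises to a double bond and C1-C9 and O2-Se6 each drop to a single bond. The reacting atoms form a ring of five atoms at the transition state. Where does the change sit? Directly on C1, an atom that gains a bond.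

What should the swap do to the barrier? The forecaster reasoned that the aryl ring would stabilise the reactant through conjugation with the alkene and that this conjugation would be lost on the way to the transition state. The forecaster argued that C1 would be the electrophilic end and that a ring carrying a trifluoromethyl group would be a worse donor than ethyl. Both effects should point the same way. The forecaster expected the ethyl member to have the lower barrier, and it guessed the size of the gap as well.

What follows is electronic energy at ωB97M-V/def2-TZVP on geometries from B3LYP-D3(BJ)/def2-SVP in the gas phase, with each barrier counted from the minimum at the reactant end of the path, wherever nothing else is named. On the order of the two barriers, the blind forecast that the ethyl member would have the lower barrier holds: the barrier in electronic energy above the minimum at the reactant end of the path at ωB97M-V/def2-TZVP//B3LYP-D3(BJ)/def2-SVP in the gas phase for the ethyl member, 15.1 kcal/mol, is lower than that for the 3-(trifluoromethyl)phenyl member, 16.4 kcal/mol. As for the size of the gap, the blind forecast of 2.5 kcal/mol for the gap by which the ethyl member would lie below the other, both barriers taken in electronic energy above the minimum at the reactant end of the path at ωB97M-V/def2-TZVP//B3LYP-D3(BJ)/def2-SVP in the gas phase, came out 1.2 kcal/mol too large, which counts as a hit. From one member to the other, the barrier in electronic energy above the minimum at the reactant end of the path at ωB97M-V/def2-TZVP//B3LYP-D3(BJ)/def2-SVP in the gas phase of the ethyl member lies 1.3 kcal/mol below that of the 3-(trifluoromethyl)phenyl member.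

Now the two transition states, one bond at a time. Charges are IAO charges and bond orders are Wiberg bond orders in the IAO basis, at B3LYP-D3(BJ)/def2-SVP. Start at C1, the atom that carries the group, and its new bond to O2: the two members are about the same in the share of its change in bond order that C1-O2 has made, the charge on C1 and the charge on C5, all at the transition state.

How far has the bond at the other end of the ring come? The share of its change in bond order that C5-Se6 has made at the transition state of the 3-(trifluoromethyl)phenyl member, 56%, is larger than that at the transition state of the ethyl member, 46%. Two bonds in one molecule can be compared too: at the transition state of the 3-(trifluoromethyl)phenyl member, C1-O2 is less advanced than C5-Se6.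

And the selenium atom that is parting from C5? The charge on Se6 at the transition state of the ethyl member, 0.76 e, is more positive than that at the transition state of the 3-(trifluoromethyl)phenyl member, 0.72 e. Its partner in the ring shows O2 with a charge of -0.74 e at the transition state of the ethyl member and O2 with a charge of -0.72 e at the transition state of the 3-(trifluoromethyl)phenyl member.

Where does the step end? The reaction energy in electronic energy between the minima at the two ends of the path at ωB97M-V/def2-TZVP//B3LYP-D3(BJ)/def2-SVP in the gas phase for the ethyl member, -15.6 kcal/mol, is lower than that for the 3-(trifluoromethyl)phenyl member, -12.3 kcal/mol.

Last, the calculation shows a barrier of 7.4 kcal/mol in electronic energy above the minimum at the reactant end of the path at B3LYP-D3(BJ)/def2-SVP in the gas phase for the ethyl member. Beside it stands a barrier of 8.2 kcal/mol in electronic energy above the minimum at the reactant end of the path at B3LYP-D3(BJ)/def2-SVP in the gas phase for the 3-(trifluoromethyl)phenyl member.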